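The discussion starts at the reactant end of the path, where every bond stands as drawn on the left of this scheme: `C1CC1[NH2+:7][BH3-:5].Fc1cc(F)cc([CH:8]=[O:6])c1>>C1CC1[NH:7][BH2:5].Fc1cc(F)cc([CH2:8][OH:6])c1`. The step drawn here, read from left to right, is a transfer of two hydrogens from an amine borane to a carbonyl group. In the amine borane `[BH3-:5][NH2+:7]C1CC1` a cyclopropyl group is attached to N7, which bears a formal positive charge, carries H7 and is joined by a single bond to B5. B5 bears the matching formal negative charge and holds H5 among its hydrogens. In the aldehyde `[O:6]=[CH:8]c1cc(F)cc(F)c1`, C8 is the carbonyl carbon, double-bonded to O6 and attached to a benzene ring that carries two fluorine atoms.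

Reading across the arrow, H7 leaves N7 and ends on O6, while H5 leaves B5 and ends on C8. So H7-O6 and H5-C8 are new bonds, H7-N7 and B5-H5 break, and C8-O6 drops to a single bond. On the right, the formal charges on N7 and B5 are gone, and C8 and O6 belong to a benzylic alcohol. What the drawing leaves open is how high the barrier stands, where the transition state lies and how the bond changes relate to one another in time.

The setting, unless another is named: electronic energy, B3LYP-D3(BJ)/def2-SVP, the gas phase, with a barrier measured from the complex of the two partners. By bond order is meant the Wiberg bond order in the IAO basis, by charge the IAO charge. The atoms to watch on the way up are H7 and H5, with the four bonds that they make or lose. In the calculation, 24% into the stretch of the path in which the bonds change, the electronic energy at B3LYP-D3(BJ)/def2-SVP in the gas phase stands at 8.9 kcal/mol above the complex of the two partners; H7-O6 is 1.57 Å long (bond order 0.14), H5-C8 is 1.70 Å long (0.18), H7-N7 is 1.05 Å long (0.75), B5-H5 is 1.25 Å long (0.76).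

Where on this stretch does the transition state lie? The transition state is reached at 40% of the stretch of the path in which the bonds change. How high does it stand? The climb to that point comes to a barrier of 11.5 kcal/mol above the complex of the two partners, in electronic energy at B3LYP-D3(BJ)/def2-SVP in the gas phase. Beside it stands a barrier of 14.5 kcal/mol above the complex of the two partners, in electronic energy at ωB97M-V/def2-TZVP//B3LYP-D3(BJ)/def2-SVP in the gas phase.

How far have the four forming and breaking bonds moved at that point? At the transition state the four forming and breaking bonds stand, on average, at 37% of their change in bond order; under 40% counts as early and over 60% as late, so it is early; the per cent of the stretch measures something else, the place on the way. Of the two new bonds, which has come further at the transition state, H5-C8 or H7-O6? At the transition state, H5-C8 is further along than H7-O6. And how do the two bonds at H5, B5-H5 and H5-C8, compare there? At the transition state, B5-H5 and H5-C8 are about equally far along. Of the two breaking bonds, which has moved further there, H7-N7 or B5-H5? At the transition state, H7-N7 is less advanced than B5-H5.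

Turning to H7, do H7-O6 and H7-N7 change together along the path, or one after the other? Along the path H7-O6 and H7-N7 change together. For these two bonds at H7, H7-O6 reaches half of its change at 47% of the stretch of the path in which the bonds change, and H7-N7 reaches half of its change at 48% of that stretch. The path runs in one stage.

Beyond the transition state, H7-O6 and H5-C8 are the bonds to read, with H7-N7 and B5-H5 beside them. 96% into the stretch of the path in which the bonds change, the electronic energy at B3LYP-D3(BJ)/def2-SVP in the gas phase stands at 9.8 kcal/mol below the complex of the two partners; H7-O6 is 0.97 Å long (bond order 0.79), H5-C8 is 1.11 Å long (0.88), H7-N7 is 1.86 Å long (0.08), B5-H5 is 2.00 Å long (0.05). At 96% of that stretch the path is not yet at its end: the energy there lies 5.6 kcal/mol above the minimum at the product end of the path. The calculation finds a -15.4 kcal/mol reaction energy between the minima at the two ends of the path, in electronic energy at B3LYP-D3(BJ)/def2-SVP in the gas phase.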